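I start with the drawing. One reaction is `CS[c:8]1o[cH:2][cH:4][cH:9]1.Clc1ccccc1[CH:5]=[O:6]>>CS[C@@:8]12O[C@@H:2]([CH:4]=[CH:9]1)[O:6][C@H:5]2c1ccccc1Cl`. The other is `CS[c:8]1o[cH:2][cH:4][cH:9]1.COC(OC)[CH:5]=[O:6]>>COC(OC)[C@@H:5]1[C@@:8]2(SC)O[C@H:2]([CH:4]=[CH:9]2)[O:6]1`. The furan is the same in both, with a methylthio group on C8. The ring oxygen joins C8 to C2, and these two carbons are the ends of the diene. The aldehyde carbon is C5 and its oxygen is O6. Two bonds must form: C8-C5 and C2-O6. C9-C4 rises to a double bond. C8-C9 and C4-C2 drop to single bonds. C5-O6 drops to a single bond.

Now the one change. C5 carries a 2-chlorophenyl group in one member and a dimethoxymethyl group in the other. The varied group sits directly on an atom that gains a bond.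

I turn to a forecaster who saw only the structures. The forecaster reasoned that the barrier would hang on how electrophilic C5 would be and how open to attack. It expected the 2-chlorophenyl aldehyde to give up conjugation with its ring at the transition state. It thought the ortho chlorine would press against the furan. The dimethoxymethyl aldehyde should have no conjugation to give up, and its two oxygens should make C5 a better electrophile. That group should also swing its oxygens clear of the furan. The forecaster concluded that the dimethoxymethyl member would have the lower barrier by a moderate but clear margin.

Now the barriers: unless something else is named, barriers are counted from the separated molecules and given in electronic energy, in the gas phase, at ωB97M-V/def2-TZVP//B3LYP-D3(BJ)/def2-SVP. The blind forecast that the dimethoxymethyl member would have the lower barrier holds: the barrier in electronic energy above the separated molecules at ωB97M-V/def2-TZVP//B3LYP-D3(BJ)/def2-SVP in the gas phase for the dimethoxymethyl member, 21.0 kcal/mol, is lower than that for the 2-chlorophenyl member, 23.7 kcal/mol. As for the margin, the blind forecast of 2.5 kcal/mol for the gap by which the dimethoxymethyl member would lie below the other, both barriers taken in electronic energy above the separated molecules at ωB97M-V/def2-TZVP//B3LYP-D3(BJ)/def2-SVP in the gas phase, came out 0.2 kcal/mol too small, which counts as a hit. In the calculation, the barrier in electronic energy above the separated molecules at ωB97M-V/def2-TZVP//B3LYP-D3(BJ)/def2-SVP in the gas phase of the dimethoxymethyl member lies 2.7 kcal/mol below that of the 2-chlorophenyl member. I want the same pair once more, from the method that made the geometries. The barrier in electronic energy above the separated molecules at B3LYP-D3(BJ)/def2-SVP in the gas phase for the 2-chlorophenyl member, 21.9 kcal/mol, is higher than that for the dimethoxymethyl member, 18.9 kcal/mol.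

I take the endo transition state of each member, with its ring of six reacting atoms. Bond orders are Wiberg bond orders in the IAO basis, at B3LYP-D3(BJ)/def2-SVP. The next bond to ask about is C8-C5, at the carbon with the varied group. The share of its change in bond order that C8-C5 has made at the transition state of the 2-chlorophenyl member, 55%, is smaller than that at the transition state of the dimethoxymethyl member, 61%. Now the other new bond, C2-O6, at the oxygen of the aldehyde. The share of its change in bond order that C2-O6 has made at the transition state of the dimethoxymethyl member, 43%, is smaller than that at the transition state of the 2-chlorophenyl member, 55%. I hold the 2-chlorophenyl member alone for a moment. C8-C5 and C2-O6 are about equally far along at the transition state of the 2-chlorophenyl member. Now both new bonds as a pair. The mean share of their change in bond order that the two forming bonds have made at the transition state of the 2-chlorophenyl member, 55%, and that at the transition state of the dimethoxymethyl member, 52%, are about the same. How evenly do they move? The synchronicity at the transition state of the 2-chlorophenyl member, 1.00, is larger than that at the transition state of the dimethoxymethyl member, 0.83. Where on the path do the saddle points stand? The transition state is central in both members. Where does the step end? The reaction energy in electronic energy between the separate, relaxed molecules of the two sides at ωB97M-V/def2-TZVP//B3LYP-D3(BJ)/def2-SVP in the gas phase for the 2-chlorophenyl member, 2.4 kcal/mol, is higher than that for the dimethoxymethyl member, -1.7 kcal/mol.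

Does the progress of C2-O6 at the transition state go along with the barrier in this pair?

In this pair the lower barrier in electronic energy above the separated molecules at ωB97M-V/def2-TZVP//B3LYP-D3(BJ)/def2-SVP in the gas phase goes with the smaller share of its change in bond order that C2-O6 has made at the transition state.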